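Trust the drawing before anything else: `CC[C@:1]1(C)[CH2:5][CH:3]=[N:7]1>>CC/[C:1](C)=[N:7]\[CH:3]=[CH2:5]`. Read the left side atom by atom. C1 carries a methyl group and an ethyl group and is also bonded to C5 and N7, so it holds no hydrogen. C5 is a methylene carbon with no substituent. C3 bears one hydrogen and is joined to N7 by a double bond. N7 holds no hydrogen, and its two neighbours are C3 and C1. The reactant has a four-membered ring with one nitrogen in it. On the right side the ring is gone: the methyl and ethyl groups stay on C1, C1 is doubly bonded to N7, N7 is singly bonded to C3, and C3 is doubly bonded to C5, now a terminal methylene.

As drawn, from left to right, this step is a four-electron ring opening of a 1-azetine.

Count what must change. One bond breaks, C5-C1. C5-C3 rises to a double bond, N7-C1 rises to a double bond, and C3-N7 drops to a single bond. The drawing moves no hydrogen from one atom to another. A drawing gives no energies and no positions on a path, though, and those have to be checked one by one. Two definitions come first, for anyone who checks them. Barriers are counted from the minimum at the reactant end of the path; unless something else is named they are given in electronic energy, in the gas phase, at B3LYP-D3(BJ)/def2-SVP. By bond order is meant the Wiberg bond order in the IAO basis.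

Where does the transition state lie? The transition state comes at 44% of the stretch of the path in which the bonds change. How far has the bond change come there? Judged by how far the bond change has come at the transition state, 48% (under 40% early, over 60% late), the transition state is central; the per cent of the stretch says where it lies on the way, which is another measure.

Now the bond that breaks: how long is C5-C1 at that point, and what bond order does it keep? 44% into the stretch of the path in which the bonds change, the electronic energy at B3LYP-D3(BJ)/def2-SVP in the gas phase stands at 33.9 kcal/mol above the minimum at the reactant end of the path; C5-C1 is 2.17 Å long (bond order 0.53).

How high is the barrier, counted from the reactant end? The calculation finds a barrier in electronic energy above the minimum at the reactant end of the path at B3LYP-D3(BJ)/def2-SVP in the gas phase that comes to 33.9 kcal/mol. Beside it stands a barrier in electronic energy above the minimum at the reactant end of the path at ωB97M-V/def2-TZVP//B3LYP-D3(BJ)/def2-SVP in the gas phase that comes to 37.6 kcal/mol. As for the profile, the path has a single stage.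

At what point of the stretch has C5-C1 reached the middle of its change? C5-C1 is half changed at 45% of the stretch of the path in which the bonds change.

Does C5-C1 still keep any bond order towards the close of the stretch? 96% into the stretch of the path in which the bonds change, the electronic energy at B3LYP-D3(BJ)/def2-SVP in the gas phase stands at 14.8 kcal/mol above the minimum at the reactant end of the path; C5-C1 is 2.60 Å long (bond order 0.10).

At 96% of that stretch the path is not yet at its end: the energy there lies 23.3 kcal/mol above the minimum at the product end of the path. The calculation gives a reaction energy of -8.5 kcal/mol in electronic energy between the minima at the two ends of the path at B3LYP-D3(BJ)/def2-SVP in the gas phase.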